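Student: How high is the barrier of this step, and how far does the number differ from one level of theory to another?

Tutor: Let us begin with the ring in which the bonds change. At the saddle point it has five atoms, and the labels in the reaction let you find them: `CC(C)[C:1]#[N+:9][O-:7].[CH:4]#[CH:2]>>CC(C)[c:1]1[n:9][o:7][cH:2][cH:4]1`. The step drawn here, read from left to right, is a 1,3-dipolar cycloaddition of a nitrile oxide to an alkyne.

Now read the structures. In `CC(C)[C:1]#[N+:9][O-:7]`, C1 carries the isopropyl group and is joined by a triple bond to N9. N9 bears a formal positive charge and O7, its neighbour, a formal negative one. In `[CH:4]#[CH:2]`, C4 and C2 are joined by a triple bond, and each carries one hydrogen. Two bonds form, C1-C4 and O7-C2, and they close the ring of `CC(C)[c:1]1[cH:4][cH:2][o:7][n:9]1`, in which N9 stands between C1 and O7.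

The saddle point and the minima on both sides were optimised at B3LYP-D3(BJ)/def2-SVP. Every other level in our discussion is a single point on those structures. So there are some open questions. What does going to each other level do to the barrier? How high is the barrier at each level? And what is the reaction energy at each one?

One convention comes before any number: unless something else is named, an energy here is an electronic energy at B3LYP-D3(BJ)/def2-SVP in the gas phase and a barrier is counted from the separated molecules.

Take the shifts in turn, beginning with the dispersion term. At B3LYP-D3(BJ)/def2-SVP, in electronic energy, the D3(BJ) dispersion term lowers the barrier, counted from the separated molecules, by 4.5 kcal/mol. Three further levels remain, taken one after another. Going from B3LYP-D3(BJ)/def2-SVP to M06-2X/def2-TZVP//B3LYP-D3(BJ)/def2-SVP, in electronic energy in the gas phase, raises the barrier, counted from the separated molecules, by 6.8 kcal/mol. Now take the second of them. Going from B3LYP-D3(BJ)/def2-SVP to ωB97M-V/def2-TZVP//B3LYP-D3(BJ)/def2-SVP, in electronic energy in the gas phase, raises the barrier, counted from the separated molecules, by 4.2 kcal/mol. The third comes now. Going from B3LYP-D3(BJ)/def2-SVP to ωB97X-D/6-311+G(d,p)//B3LYP-D3(BJ)/def2-SVP, in electronic energy in the gas phase, raises the barrier, counted from the separated molecules, by 5.0 kcal/mol.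

Now for the barriers themselves, in that same sequence. Every shift starts from one reference, and our reference is a barrier of 9.8 kcal/mol at B3LYP-D3(BJ)/def2-SVP in the gas phase, in electronic energy, above the separated molecules. Next in line comes a barrier of 14.3 kcal/mol at B3LYP/def2-SVP//B3LYP-D3(BJ)/def2-SVP in the gas phase, in electronic energy, above the separated molecules. The first of the three further levels has a barrier of 16.6 kcal/mol at M06-2X/def2-TZVP//B3LYP-D3(BJ)/def2-SVP in the gas phase, in electronic energy, above the separated molecules. The second of them has a barrier of 14.0 kcal/mol at ωB97M-V/def2-TZVP//B3LYP-D3(BJ)/def2-SVP in the gas phase, in electronic energy, above the separated molecules. The third has a barrier of 14.8 kcal/mol at ωB97X-D/6-311+G(d,p)//B3LYP-D3(BJ)/def2-SVP in the gas phase, in electronic energy, above the separated molecules.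

That leaves the two ends of the path, the two starting molecules on one side and the product on the other. Our reference level has a reaction energy of -82.9 kcal/mol at B3LYP-D3(BJ)/def2-SVP in the gas phase, in electronic energy, between the separate, relaxed molecules of the two sides. Next in line comes a reaction energy of -78.1 kcal/mol at B3LYP/def2-SVP//B3LYP-D3(BJ)/def2-SVP in the gas phase, in electronic energy, between the separate, relaxed molecules of the two sides. The first of the three further levels has a reaction energy of -80.8 kcal/mol at M06-2X/def2-TZVP//B3LYP-D3(BJ)/def2-SVP in the gas phase, in electronic energy, between the separate, relaxed molecules of the two sides. The second of them has a reaction energy of -84.9 kcal/mol at ωB97M-V/def2-TZVP//B3LYP-D3(BJ)/def2-SVP in the gas phase, in electronic energy, between the separate, relaxed molecules of the two sides. The third has a reaction energy of -82.9 kcal/mol at ωB97X-D/6-311+G(d,p)//B3LYP-D3(BJ)/def2-SVP in the gas phase, in electronic energy, between the separate, relaxed molecules of the two sides.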